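`O=[C:9]1[CH2:5]/[C:6](=C/OC(F)(F)F)[O:2]1>>O=[C:9]=[O:2].FC(F)(F)OC=[C:6]=[CH2:5]`

`O=[C:9]1[CH2:5]/[C:6](=C/c2ncco2)[O:2]1>>O=[C:9]=[O:2].C(c1ncco1)=[C:6]=[CH2:5]`

The two reactions drawn here belong to one class: read from left to right, each is a loss of carbon dioxide from a 4-alkylidene beta-lactone to an allene.

The trifluoromethoxy member and the oxazol-2-yl member share one core. Each starts from a four-membered ring made of O2, C9, C5 and C6. C9 is the carbonyl carbon, bonded to the ring oxygen O2 and to the methylene carbon C5. C6 joins C5 to O2 and carries, outside the ring, a carbon-carbon double bond to a carbon with one hydrogen. Two bonds break in each reaction, C5-C9 and O2-C6, and no bond forms between atoms that were apart. C9-O2 rises to a double bond, and so does C5-C6. C9 leaves with its two oxygens as carbon dioxide, and the remaining three carbons, C5, C6 and the outer alkene carbon, make up an allene with a methylene end at C5. The one group that is changed stands on that outer alkene carbon. The trifluoromethoxy member has a trifluoromethoxy group there, attached through its oxygen. The oxazol-2-yl member has an oxazole ring there, attached through the ring carbon between its oxygen and its nitrogen. That outer carbon is next to C6, a reacting atom, and the group stays on it in the allene.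

The numbers compared are barriers at B3LYP-D3(BJ)/def2-SVP in the gas phase; both kinds of energy rest on the geometries computed at B3LYP-D3(BJ)/def2-SVP, and the harmonic frequencies are computed there too; two barriers that lie 1.0 kcal/mol or less apart count as too close to call; the two barriers have the same kind of zero: the reactant at its lowest located minimum; the free energies are for 298.15 K, each molecule taken as an ideal gas at 1 atm.

The trifluoromethoxy member comes to a barrier of 54.5 kcal/mol in electronic energy, the oxazol-2-yl member to one of 51.7 kcal/mol; the oxazol-2-yl member's is the lower by 2.8 kcal/mol.

The trifluoromethoxy member's barrier stands at 50.7 kcal/mol and the oxazol-2-yl member's at 47.1 kcal/mol in free energy; the gap is 3.6 kcal/mol, and the lower barrier is the oxazol-2-yl member's.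

Going from electronic energy to free energy, the barrier of the trifluoromethoxy member moves by -3.8 kcal/mol, that of the oxazol-2-yl member by -4.6 kcal/mol; taken as the oxazol-2-yl member's barrier less the trifluoromethoxy member's, the gap is -2.8 kcal/mol in electronic energy and -3.6 kcal/mol in free energy, a move of 0.8 kcal/mol.

With 59 pairs of 50 reactions of this class counted, 4.0 kcal/mol is the median size of a barrier's move and 0.6 kcal/mol that of a gap's; eight of ten gaps move by 0.8 kcal/mol or less; where the gap is called in electronic energy, in 42 pairs, the order holds in free energy in 38, turns in none and is too close to call in 4; this pair is among those counted.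

If a further pair of this class is in question, the gap in free energy is estimated as the gap in electronic energy, plus or minus 0.8 kcal/mol in eight cases of ten; against a gap's 0.6 kcal/mol, a barrier's own median move is 4.0 kcal/mol: twice as much or more; none of these numbers says how accurate the harmonic treatment is.

Here the gap moves by 0.8 kcal/mol, which is within the allowance of 0.8 kcal/mol; the oxazol-2-yl member has the lower barrier in electronic energy and in free energy alike: the order holds.

How often such an estimate holds was counted on some computed cases of the class; for further cases it may hold less often.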